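The structures as drawn set the question: `C1[C@]2([C@@H](CC(=O)C1)OCC2)[OH:1].[n+:4]1([C:6](C)=O)ccn(c1)C.O=C([O-:5])C>>O=[C:6](C)[O:1][C@@]12CCC(C[C@H]2OCC1)=O.CC([OH:5])=O.n1(c[n:4]cc1)C`. In the substrate, H1 sits on O1, and O1 stands on a carbon shared by a six-membered ring bearing the ketone and a five-membered ring containing the ether oxygen. The acetyl methylimidazolium carries a formal positive charge, and its acetyl carbon C6 is bonded to N4 of the ring. The acetate carries its formal negative charge on O5. On the right of the arrow, C6 is bonded to O1, the former H1 is bonded to O5, and the methylimidazole is neutral. O1-C6 forms and C6-N4 breaks, while O1-H1 breaks and H1-O5 forms. The drawing shows an acyl transfer from an acyl imidazolium ion to an alcohol, with a carboxylate taking the proton.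

The forecaster was shown the drawings, the changing bonds, the method and what was asked, and no number. The forecaster reasoned that the cation was a very strong acylating agent with an excellent neutral leaving group. It expected the charges to cancel in the step. It also expected the tertiary oxygen O1 to pay a price for approaching C6 between the two rings. Some reorganisation of the ion pair should add to that cost. From these opposing terms the forecaster inferred a figure for the barrier. For the carbon-nitrogen bond, the forecaster reasoned that a nitrogen-acyl bond in such a cation was weak and long to begin with. It expected this bond to stretch beyond its normal length, since a neutral tetrahedral adduct should hold the imidazole only poorly. The forecaster argued that acetate was a strong base. It expected an alkoxide-like oxygen to develop only as the proton left, so the proton should be largely transferred to O5 at the transition state.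

Structures and energies stem from a neural network potential named OrbMol v2. The potential stands in for ωB97M-V with def2-TZVPD. Electronic energies were corrected by a small network taught on related steps at the potential's target DFT level. Barriers count from the starting minimum, in gas-phase electronic energy; at the reactant end the molecules form a single complex.

The height of the step comes out as an activation barrier of 11.8 kcal/mol. The blind forecast of 14.0 kcal/mol for the barrier ended up 2.2 kcal/mol too high. The overall energy of the step is an energy change of -15.8 kcal/mol, between the minima at either end, with the products still together as one complex. The barrier is counted from one arrangement and conformer of the partners, and a lower one is not ruled out.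

Now the geometry around C6. The optimised structures have O1-C6 of length 1.36 Å at the product end of the path, beside O1-C6 at 1.94 Å in the transition state. GFN2-xTB gave the Wiberg bond orders. For the two bonds at C6, the calculation assigns O1-C6 with a bond order of 0.34 at the saddle point and C6-N4 with a bond order of 0.82. The bond to the imidazole ring appears as C6-N4 at 1.45 Å at the reactant end, set beside C6-N4 measuring 1.52 Å in the transition state. The forecast of 1.75 Å for C6-N4 came out 0.23 Å too long.

Then comes the proton. Its bond to the substrate oxygen appears as O1-H1 at 1.00 Å at the start of the path, set beside O1-H1 measuring 1.24 Å in the transition state. The computed saddle point carries O1-H1 with a bond order of 0.35 and H1-O5 with a bond order of 0.47. On the acetate side, the structures have H1-O5 at 0.98 Å at the end of the path, beside H1-O5 measuring 1.17 Å at the saddle. The forecast of 1.10 Å for H1-O5 lay 0.07 Å too short. Electronic energies contain no zero-point energy, while a hydrogen moves in this step. At the end of this path the imidazole has left the carbon; a shallow tetrahedral adduct on the way is not ruled out at the reference level.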